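In `C[CH:3]([N:5]=[C:6]=O)[NH:2]O>>C/[CH:3]=[N:5]/[C:6](=O)[NH:2]O`, N2-C6 has to be made and C3-N2 has to be broken. The bonds that change in this step: a carbon-nitrogen bond forms, a carbon-nitrogen bond breaks, a carbon-nitrogen single bond becomes a double bond and a carbon-nitrogen double bond becomes a single bond; the members of its class, steps that start from one molecule, drawn from a public data set and recomputed here, share this pattern. Membership goes by the changing bonds and by which of them share an atom, not by what else the molecule bears; the largest member has 10 non-hydrogen atoms. The reactant is a small open chain built round C3. That carbon carries a methyl group, one hydrogen and two nitrogens, N5 and N2, and these are four different groups, drawn with no stereo mark. N5 belongs to an isocyanate group: it is singly bonded to C3 and doubly bonded to C6, and C6 has a double bond to oxygen on its other side. C6 bears no hydrogen. N2 belongs to a hydroxylamine unit, with one hydrogen and a hydroxyl group on it, and it is the atom that changes partners, from C3 to C6. At the saddle point C3, N2, C6 and N5 form a ring of four atoms. N5-C6 drops to a single bond and C3-N5 rises to a double bond. In the product C3 bears its methyl group, its hydrogen and N5 alone, and C6 is a carbonyl carbon bonded to both nitrogens. The new double bond is drawn with the methyl group and C6 on opposite sides. Geometries from B3LYP-D3(BJ)/def2-SVP; on them electronic energies in the gas phase, barriers from the minimum at the reactant end of the path. 43.7 kcal/mol at M06-2X/def2-TZVP, 41.5 kcal/mol at ωB97M-V/def2-TZVP: this step's barrier moves by -2.2 kcal/mol between the two. The 116 steps of its class computed alike show -1.6 kcal/mol in the median for that change, eight of ten between -2.4 kcal/mol and -0.6 kcal/mol: this step lies inside that span. Take the barrier at M06-2X/def2-TZVP of a next step computed alike and add the median of its class; the barrier at ωB97M-V/def2-TZVP should lie within 1.0 kcal/mol of that: of the steps counted, eight of ten or more bear that out. This step's own barriers, 43.7 kcal/mol at M06-2X/def2-TZVP and 41.5 kcal/mol at ωB97M-V/def2-TZVP, differ by 2.2 kcal/mol; the class's median added gives a sum of 42.1 kcal/mol, 0.6 kcal/mol away: within the allowance. This step is one of the 116 steps counted.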